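Every bond stays in place across this step, and the start and the end draw alike; only the folding of the atoms in space is at stake. Two molecules go on the page today: `c1(C)nc2c(c(COc3ccc(cc3)S(=O)(N(C)C3([CH2:1][N:2]([CH2:3]3)[C:7](=[O:4])[CH:6](C)C)C([NH:5]O)=O)=O)c1)cccc2`, case A, and `[N:8]1([C:13]([CH2:10]C)=[O:9])[CH2:11]C[C@@H](Cn2c3c(c(N)ncn3)c(-c3cc4c(s3)c(cc(C)c4)OC)c2)[CH2:12]1`, case B. The step, each time, is a rotation about the carbon-nitrogen bond in a tertiary amide. Start at the moving part, where the two share a plan: a ring nitrogen carries a carbonyl carbon, and two ring methylene carbons flank that nitrogen. Behind both geometries and energies stands OrbMol v2, a neural network potential. Here the two part ways. In case A, N2 belongs to a four-membered ring, and C7 bears an isopropyl group through C6. In case B, N8 belongs to a five-membered ring, and C13 bears an ethyl group through C10.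

The ring neighbours need a look as well. Across the four-membered ring from N2 sits one carbon holding both the hydroxyamide group and the sulfonamide nitrogen. The drawing makes C1 and C3 of case A equivalent: the two ends differ only in how the rest is folded. In case B, C12 is bonded to the ring carbon carrying the side chain, while C11 has a plain methylene as its neighbour, which gives those two atoms different surroundings. Beyond the ring, case A runs through a sulfonyl group to a benzene ring and an ether link to a methylquinoline, whereas case B hangs a fused amino-substituted heterocycle and a methoxy-substituted benzothiophene from its ring. These molecules differ in more than the groups next to the axis.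

Now the numbers, with case A first. Barriers start from the starting minimum, in gas-phase electronic energy. The first climb costs a 13.0 kcal/mol barrier for case A. One starting conformer of each molecule was followed. C1 and C3 of case A trade places: C1 is on the side of O4 in the starting form, C3 in the final form. C7-N2 of case A moves from 1.38 Å through 1.43 Å at the top of the barrier to 1.37 Å. One extra pair deserves tracking here: H5 sits on the hydroxyamide nitrogen, and O4 is the carbonyl oxygen on C7. H5···O4 of case A goes from 4.1 Å in the starting form to 1.9 Å at the top of the barrier and to 2.1 Å in the final form. A turn about C7-C6 of case A comes with the motion. End minus start of case A comes to 0.2 kcal/mol, and the two count as level. OrbMol v2 imitates ωB97M-V in def2-TZVPD.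

On to the second molecule, with C11 and C12 as the atoms to follow. This one demands a barrier of 18.1 kcal/mol for case B, paired with a return barrier of case B of 16.2 kcal/mol. The end of case B lies 1.9 kcal/mol above the start. In the starting form C12 of case B stands on the side of O9, and in the final form C11 does. The torsion O9-C13-N8-C11 of case B is about -175° in the starting form, 56° at the top of the barrier and about 0° in the final form. The torsion angle O9-C13-N8-C12 of case B moves from about -5° through -62° at the top of the barrier to about 180°. In the starting form C13-N8 of case B is 1.36 Å, at the top of the barrier 1.44 Å, in the final form 1.36 Å. The angle sum at N8 of case B moves from 359° through about 330° at the top of the barrier to 360°. At the top of the barrier both groups on N8 of case B lean toward O9, one on each face of the carbonyl plane. C13-C10 of case B is 1.52 Å in the starting form, 1.50 Å at the top of the barrier and 1.52 Å in the final form. C13-O9 of case B is 1.22 Å in the starting form, 1.20 Å at the top of the barrier and 1.22 Å in the final form. Each molecule has one located saddle point here, and more may exist. Set the two axes beside each other, C7-N2 and C13-N8, and the last line of these notes is the gap between the climbs. The barrier of case B is 5.1 kcal/mol higher than that of case A.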